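On seeing `C=[C:9](C)/[C:2](O)=[N:6]\[C:4](C)=O`, the forecaster pictured a migration of the isopropenyl carbon C9 from the imidic carbon C2 to the acyl carbon C4, with N6 as the hinge between them. The drawn structures fix what has to happen. C9 is bonded to C2, which carries the hydroxyl group and is joined to N6 by a double bond. N6 is in turn bonded to C4, the carbonyl carbon that bears a methyl group. In the products `C=[C:9](C)[C:4](C)=O` and `O[C:2]#[N:6]` the bond C4-C9 forms, C2-C9 breaks and C4-N6 breaks. The double bond of C2 to N6 is drawn as a triple bond in the product that keeps the hydroxyl group.

The forecaster reasoned that the atoms C2, N6, C4 and C9 would have to close into a ring of four at the transition state. It reasoned that two sigma bonds would be given up for one new sigma bond, and that the new pi bond of the small product would make up the balance. Such a four-centre rearrangement should carry a barrier above that of ordinary pericyclic steps, in the forecaster's view. The forecaster thought that the release of a stable small molecule and of a conjugated enone would help the reaction energy, but that it would do little for the barrier. The hydroxyl group on C2 was expected to help somewhat by stabilising the developing triple bond. The forecaster argued that the migrating carbon could spread its partial bonding over its own pi system. The carbonyl group was expected to make C4 electrophilic enough to accept the migrating group. From these points the forecaster inferred its value for the barrier. Both breaking bonds should be stretched at the transition state but still partly intact, the forecaster judged, and it guessed one length for each. The forecaster concluded that bond making and bond breaking would be roughly balanced, and that the transition state would therefore lie midway along the path.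

The geometry comes first. The carbon-carbon bond to be given up starts from a C2-C9 distance of 1.49 Å at the reactant end of the path, and the optimised saddle point has a C2-C9 distance of 1.69 Å at the transition state. The forecast of 2.10 Å for C2-C9 came out 0.41 Å too long. The bond from the acyl carbon to nitrogen starts from a C4-N6 distance of 1.39 Å at the reactant end of the path, and the saddle point shows a C4-N6 distance of 1.86 Å at the transition state. For this second length, the forecast of 1.95 Å for C4-N6 came out 0.09 Å too long, which counts as a hit. The new bond is found with a C4-C9 distance of 1.75 Å, on its way to a C4-C9 distance of 1.50 Å at the product end of the path; C4-C9 at the transition state, 1.75 Å, is longer than C2-C9, 1.69 Å.

The height of the saddle point is the next question. As a convention, energies are given in electronic energy at M06-2X/def2-TZVP//B3LYP-D3(BJ)/def2-SVP in the gas phase, unless something else is named, and a barrier is counted from the minimum at the reactant end of the path. The calculation finds a 95.0 kcal/mol barrier in electronic energy above the minimum at the reactant end of the path at M06-2X/def2-TZVP//B3LYP-D3(BJ)/def2-SVP in the gas phase. The blind forecast of 48.0 kcal/mol for the barrier in electronic energy above the minimum at the reactant end of the path at M06-2X/def2-TZVP//B3LYP-D3(BJ)/def2-SVP in the gas phase came out 47.0 kcal/mol too low. The two ends of the path are separated by a 16.7 kcal/mol reaction energy in electronic energy between the minima at the two ends of the path at M06-2X/def2-TZVP//B3LYP-D3(BJ)/def2-SVP in the gas phase.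

What remains is where on the path the saddle point lies, and that is read from the bond orders. Here by bond order is meant the Wiberg bond order in the IAO basis, by charge the IAO charge, at B3LYP-D3(BJ)/def2-SVP. In the ring of four reacting atoms, C4-C9 stands at 60% of its change in bond order at the transition state, C2-C9 stands at 39% of its change in bond order and C4-N6 stands at 59% of its change in bond order. The fourth side of the ring is C2-N6 with a bond order of 2.05. In the calculation the path has a single stage, and along the path C4-N6 and C4-C9 change together. Over the whole set, the three forming and breaking bonds have made 53% of their change in bond order on average at the transition state. On the position of the saddle point, the blind forecast that the transition state would be central holds: the transition state is central.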